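What did the forecaster think on seeing `O=S1(=O)N(c2c(C(=N1)N)n[c:6]([Cl:4])c(n2)-c1ccccc1)CC.c1c[n-:1]cc1>>c1(nc2N(S(=O)(=O)N=C(c2n[c:6]1-[n:1]1cccc1)N)CC)-c1ccccc1.[Cl-:4]`? The forecaster judged that C6 was strongly activated. It reasoned that C6 stood next to a ring nitrogen and that the fused ring with its sulfonyl group would draw charge further. It mistakenly thought that negative charge entering the ring should spread onto the ring nitrogens and into the fused system; the only nitrogen that can take the charge by resonance is the one next to C6, as the other pyrazine nitrogen and the fused ring's amidine group are meta to C6.

Before we go on, read the drawing for yourself. N1 of the pyrrolide bears the negative charge, Cl4 sits on C6, C6-N1 forms and C6-Cl4 breaks. The drawing shows an attack of an anion on a halogen-bearing aromatic carbon.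

And what of the attacker? The forecaster reasoned that the pyrrolide would be only a moderate nucleophile because its charge was delocalised. The phenyl group next to C6 should have to twist away at some cost. What did the gas phase add, in this reasoning? The forecaster expected the two partners to be well bound to each other, and that should raise a barrier counted from them. The forecaster guessed its barrier from these points.

Now ask how far the two bonds should have changed at the saddle point. The forecaster reasoned that chloride would leave more readily than pyrrolide and that any anionic adduct would have little stability. The forming bond C6-N1 should be well along and longer than a normal single bond. The breaking bond C6-Cl4 should be stretched beyond its usual length, with C6 pyramidalising and the chlorine bending out of the plane.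

You have the forecast, so let us open the calculation. The source of both energies and geometries is the neural network potential OrbMol v2. Barriers count from the complex of both partners, in gas-phase free energy (1 atm, 298 K, Grimme's treatment of low modes).

How high is the climb? The step shows a 12.5 kcal/mol barrier. The blind guess of 13.0 kcal/mol for the barrier proved 0.5 kcal/mol too high. Next comes a reaction energy of -40.4 kcal/mol, from start to end of the path, with the products still together as one complex. The start is one located arrangement of the partners, in one conformer, which need not be the lowest.

What happens to the charge between the partners? Charges and Wiberg bond orders stem from GFN2-xTB. The pyrrolide has given up electron density at the transition state, and the substrate has taken up electron density at the saddle point.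

Take the forming bond now. The product has a C6-N1 separation of 1.41 Å in the path's last minimum. At the transition state you find a C6-N1 bond order of 0.37 at the saddle point, with a C6-N1 distance of 2.03 Å in the transition state. The forecast of 1.92 Å for C6-N1 came out 0.11 Å too short.

And the breaking bond? The reactant has C6-Cl4 at 1.74 Å at the path's reactant end. The saddle point gives you a C6-Cl4 bond order of 0.91 in the transition state, with C6-Cl4 of length 1.77 Å at the saddle. The guess of 1.92 Å for C6-Cl4 came out 0.15 Å too long. The potential imitates ωB97M-V/def2-TZVPD. One shift fitted to DFT on steps of this kind lowered the energy of the saddle point by three tenths of a kcal/mol.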